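How high is the barrier of the one step drawn below?

The step, as drawn: `C([C@H](O)c1c2c(ncc1F)ccc(c2)OC)[C@H]1OC[C@@H](CO1)[N:8](CCC[CH2:4][Br:5])Cc1cc(Cl)c(Cl)cc1>>c12ncc(F)c([C@H](C[C@H]3OC[C@H]([N+:8]4(Cc5cc(c(cc5)Cl)Cl)[CH2:4]CCC4)CO3)O)c1cc(cc2)OC.[Br-:5]`

The step is a displacement of bromide by an amine of the same chain, which closes a ring.

Which bonds change? N8-C4 forms and C4-Br5 breaks. That makes one new bond and one lost bond, and both involve C4.

What sits on the reacting atoms? C4 is a methylene carbon at the tip of a chain of four carbons, and it carries Br5. N8 carries that chain, a benzyl group with two chlorines on its ring, and a ring carbon of the dioxane.

What differs between the two sides as drawn? The reactant is neutral, with three carbons on N8. In the product N8 bears four carbons and a formal positive charge, and Br5 is a bromide anion. The new ring in the product is five-membered. The quinoline with its fluorine and methoxy group, and the carbon bearing the hydroxyl group, keep all their bonds in this step.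

How long are the two bonds in question on each side? The reactant has C4-Br5 measuring 1.95 Å at the reactant end. The product has N8-C4 measuring 1.54 Å at the product end of the path.

And at the saddle point between these two pictures? The optimised structure has 1.98 Å for N8-C4 and 2.56 Å for C4-Br5 at the saddle.

How far has each bond changed in that structure? Bond orders are Wiberg values, computed with GFN2-xTB. The computation gives N8-C4 with a bond order of 0.36 at the transition state and C4-Br5 with a bond order of 0.51.

What does it cost to reach this structure? Behind both energies and geometries stands OrbMol v2, which is a neural network potential. The scale is gas-phase free energy (298 K, 1 atm, low modes treated after Grimme), from the starting minimum, except where stated. The step faces a barrier that comes to 29.3 kcal/mol. A single initial conformer stands behind the barrier.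

And where does the energy of the product side stand? The ring closure comes with a reaction energy of 10.2 kcal/mol from the first minimum to the last, the products staying together as an ion pair. The potential approximates ωB97M-V with def2-TZVPD. The uphill reaction energy belongs to the gas phase. A polar solvent stabilises the ammonium and bromide ions, and there such a ring closure runs downhill.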